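`CC(=O)[C:4]#[N+:1][O-:7].C[C:8](C(F)(F)F)=[O:6]`

Read from the structures as drawn, an acetyl group sits directly on C4 of one molecule, and a methyl group and a trifluoromethyl group sit on C8 of the other: `CC(=O)[C:4]#[N+:1][O-:7].C[C:8](C(F)(F)F)=[O:6]>>CC(=O)[C:4]1=[N:1][O:7][C@@:8](C)(C(F)(F)F)[O:6]1`. The step drawn here, read from left to right, is a 1,3-dipolar cycloaddition of a nitrile oxide to a carbonyl group.

The nitrile oxide `CC(=O)[C:4]#[N+:1][O-:7]` offers three reacting atoms in a chain: C4, N1 and O7. C4 is triply bonded to N1 and has the acetyl group as its one substituent. N1 bears a formal positive charge. O7 is singly bonded to N1, is terminal, and bears a formal negative charge. The carbonyl group of the acetyl substituent lies outside the set of reacting atoms and is drawn the same on both sides of the arrow.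

The ketone `C[C:8](=[O:6])C(F)(F)F` offers two reacting atoms, C8 and O6, joined by a double bond. It carries no formal charge. C8 bears the methyl group and the trifluoromethyl group, and the three fluorine atoms stand on the carbon next to C8. As drawn, the two reactants are joined in one orientation: the carbonyl oxygen O6 goes to the substituted carbon C4, and the terminal oxygen O7 goes to the carbonyl carbon C8.

Two bonds form, C4-O6 and O7-C8. C4-N1 drops from a triple to a double bond, and O6-C8 drops to a single bond. At the saddle point, the reacting atoms C4, N1, O7, C8 and O6 form a ring of five atoms.

The product `CC(=O)[C:4]1=[N:1][O:7][C@@:8](C)(C(F)(F)F)[O:6]1` contains a new five-membered ring with two oxygen atoms and one nitrogen atom. Its N1 and O7 carry no formal charge, C4 keeps the acetyl group, and C8 is a stereocentre, drawn with one configuration, bearing the methyl group, the trifluoromethyl group and two ring oxygen atoms.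

Both barriers count from the separated molecules, at B3LYP-D3(BJ)/def2-SVP, with geometries and harmonic frequencies of that level, as ideal gases at 298.15 K and 1 atm each; in this class two molecules meet at the saddle point. The Gibbs free energy of activation is the electronic barrier plus the changes in zero-point energy and thermal enthalpy, plus the entropy term, which is minus the temperature times the change in entropy. A correction of +14.7 kcal/mol leads from 6.2 kcal/mol in electronic energy to 20.9 kcal/mol in free energy. Two molecules become one unit at the saddle point, so free motion turns into vibration: the entropy term alone comes to +14.5 kcal/mol. Four in five of 47 counted reactions of the class show a correction from +12.7 kcal/mol to +14.8 kcal/mol, median +13.7 kcal/mol; here it lies inside that range. Adding 13.7 kcal/mol to the electronic barrier of each of these reactions gave the one in free energy to within 1.1 kcal/mol in at least four cases in five: the margin to keep. 6.2 kcal/mol plus 13.7 kcal/mol makes 19.9 kcal/mol; computed: 20.9 kcal/mol; the gap, 1.0 kcal/mol, lies inside the margin.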